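The bonds that have to be made and broken carry their atom labels in the reaction as drawn: `CN[C:6](=[O:9])[CH:8](C)[CH:7](O)[CH3:5]>>O[CH:7]=[CH2:5].CN/[C:6]([OH:9])=[CH:8]/C`. The steps classed with this one are steps that start from one molecule, taken from two public data sets and computed anew; they share one pattern of bonds with it: a hydrogen-oxygen bond forms, a carbon-carbon bond breaks, a carbon-hydrogen bond breaks, two carbon-carbon single bonds become double bonds and a carbon-oxygen double bond becomes a single bond. The sorting looks at the changing bonds and at which of them share an atom, at nothing beyond in the molecule; the members hold up to 10 non-hydrogen atoms.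

O9-H5 has to form, and C5-H5 and C7-C8 have to break. The starting material, `CN[C:6](=[O:9])[CH:8](C)[CH:7]([CH3:5])O`, is an open-chain secondary amide with a hydroxyl group on C7. C6 is the amide carbon: it carries the carbonyl oxygen O9 and the methylamino group, and it is bonded to C8. C8 bears a methyl group and one hydrogen, and it is joined to C7. C7 bears the hydroxyl group and one hydrogen, and its remaining neighbour is C5, a methyl carbon that holds H5. At the saddle point the reacting atoms H5, C5, C7, C8, C6 and O9 form a ring of six atoms. Two molecules come out of the step. One is vinyl alcohol, `[CH2:5]=[CH:7]O`: C7-C5 rises to a double bond, with C5 now a methylene end. The other, `C/[CH:8]=[C:6](\[OH:9])NC`, is the enol form of the amide: C8-C6 rises to a double bond, C6-O9 drops to a single bond, and O9 now bears the former H5 as a hydroxyl group on C6.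

On geometries from B3LYP-D3(BJ)/def2-SVP throughout: electronic energies in the gas phase, with barriers from the minimum at the reactant end of the path. 61.1 kcal/mol at B3LYP-D3(BJ)/def2-SVP, 68.6 kcal/mol at ωB97M-V/def2-TZVP: this step's barrier moves by +7.5 kcal/mol between the two. Eight of ten of the 32 steps of its class computed alike show a move between +4.3 kcal/mol and +8.1 kcal/mol, with a median of +6.4 kcal/mol: this step lies inside that span. For a next step of this class computed alike, add the class's median to its barrier at B3LYP-D3(BJ)/def2-SVP and allow 2.1 kcal/mol either way for the barrier at ωB97M-V/def2-TZVP: eight of ten or more of the counted steps lay inside. Taken as it is, this step's barrier at B3LYP-D3(BJ)/def2-SVP misses the one at ωB97M-V/def2-TZVP by 7.5 kcal/mol; the sum with the median, 67.5 kcal/mol, is 1.1 kcal/mol off, within the allowance. This step is one of the 32 steps counted.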